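`CO[c:6]1[cH:4][cH:5][cH:10]c(=O)[o:3]1.FC(F)(F)[C:7]#[CH:1]>>CO[C@:6]12[CH:4]=[CH:5][C@H:10](C(=O)[O:3]1)[C:7](C(F)(F)F)=[CH:1]2`

`CO[c:6]1[cH:4][cH:5][cH:10]c(=O)[o:3]1.CO[C:7]#[CH:1]>>CO[C@@:6]12[CH:4]=[CH:5][C@@H:10](C(=O)[O:3]1)[C:7](OC)=[CH:1]2`

The two reactions drawn here belong to one class: read from left to right, each is a Diels-Alder reaction of a 2-pyrone with an alkyne.

The single change between the two structures is the group on C7 of the alkyne: the trifluoromethyl member carries a trifluoromethyl group there, the methoxy member a methoxy group. In both members the other alkyne carbon, C1, bears a hydrogen. The pyrone is the same molecule in both reactions, a six-membered unsaturated lactone ring with a methoxy group on a ring carbon. In that ring, O3 joins the carbonyl carbon to C6, which bears the methoxy group; the chain then runs through C4 and C5 to C10, which is bonded to the carbonyl carbon.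

Two bonds form in each member, C10-C7 and C6-C1, and no bond is drawn as breaking. In the same step, C4-C6 and C10-C5 drop to single bonds, C5-C4 rises to a double bond, and C7-C1 passes from a triple to a double bond. The changed group therefore sits directly on a reacting atom: C7 gains a bond to C10.

Each product is a bicyclic lactone with C6 and C10 as bridgeheads. Three links join these two atoms: the C4-C5 double bond, the C7-C1 double bond, and the lactone unit of O3 and the carbonyl carbon. C6 keeps its methoxy group, and the varied group stands on C7, an alkene carbon bonded to C10.

The numbers compared are electronic energies in the gas phase; the zero of both barriers is the separated molecules; one set of geometries, from B3LYP-D3(BJ)/def2-SVP, serves both levels; which barrier is the lower is said only for gaps over 1.0 kcal/mol.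

At B3LYP/def2-SVP, the trifluoromethyl member has a barrier of 25.6 kcal/mol and the methoxy member one of 27.5 kcal/mol: the trifluoromethyl member has the lower one, by 1.9 kcal/mol.

At B3LYP-D3(BJ)/def2-SVP the calculation gives 16.4 kcal/mol for the trifluoromethyl member and 18.9 kcal/mol for the methoxy member; between the two lies a gap of 2.5 kcal/mol, the trifluoromethyl member being the lower.

The barriers move by -9.2 kcal/mol for the trifluoromethyl member and by -8.6 kcal/mol for the methoxy member between B3LYP/def2-SVP and B3LYP-D3(BJ)/def2-SVP; the gap between the two, counted as the methoxy member's barrier less the trifluoromethyl member's, changes from +1.9 kcal/mol to +2.5 kcal/mol, by 0.6 kcal/mol.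

Taking the counted pairs of the class together, 533 pairs of 315 reactions, 9.3 kcal/mol is the median size of a barrier's move and 0.9 kcal/mol that of a gap's; eight of ten gaps move by 2.0 kcal/mol or less; counted over the 329 pairs whose gap is called at B3LYP/def2-SVP: the same order at B3LYP-D3(BJ)/def2-SVP in 238, the other order in 6, too close to call in 85; this pair is one of those counted.

If a further pair of this class is in question, take the gap at B3LYP/def2-SVP as the estimate of the gap at B3LYP-D3(BJ)/def2-SVP, usually to within 2.0 kcal/mol; against a gap's 0.9 kcal/mol, a barrier's own median move is 9.3 kcal/mol: twice as much or more; the 2.0 kcal/mol comes from the spread of the gaps' moves and holds nothing of the error of either level.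

With 0.6 kcal/mol, the move of this pair's gap lies within the 2.0 kcal/mol that eight of ten keep; the pair's order holds: the trifluoromethyl member has the lower barrier at B3LYP/def2-SVP and at B3LYP-D3(BJ)/def2-SVP.

How often such an estimate holds was counted on some computed cases of the class; for further cases it may hold less often.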